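I have one step in front of me: `[CH2:5]=[CH:4][CH:6]=[CH2:7].C/[N:3]=[CH:8]/C1OCCO1>>C[N:3]1[CH2:7][CH:6]=[CH:4][CH2:5][C@@H:8]1C1OCCO1`. The forecaster reasoned that nothing in these structures would be strongly polarizing. I hold that thought and read the drawing. As drawn, from left to right, this step is a hetero-Diels-Alder reaction of a diene with a heterodienophile. Partner A is `[CH2:5]=[CH:4][CH:6]=[CH2:7]`, which bears C4, C5, C6 and C7, and partner B is `C/[N:3]=[CH:8]/C1OCCO1`, which bears N3 and C8.

I commit to the atoms one by one. N3 carries a methyl group. C8 carries a five-membered ring with two oxygens in it. Partner A is a chain of four carbons, C5, C4, C6 and C7 in that sequence. C5 and C7 are its two ends. C8 and N3 are the two atoms of the double bond in partner B. Two bonds form: C5-C8 and C7-N3. The product holds a six-membered ring with N3 in it. In that ring C4-C6 rises to a double bond. C5-C4 drops to a single bond. C6-C7 drops to a single bond. C8-N3 drops to a single bond.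

Now the forecaster's path to a barrier. The ring on C8 was thought to withdraw electrons only mildly through its two oxygens. The methyl group on N3 was thought to donate only mildly. The forecaster reasoned that partner B had no acid or metal on nitrogen to lower its acceptor level. The forecaster expected a barrier clearly above that of an activated heterodienophile.

Next, the forecaster's path to the lengths. The forecaster reasoned that C8 would be the more electrophilic end of partner B. It expected C5-C8 to be the shorter forming bond. It expected C7-N3 to be the longer one.

Last, the place of the transition state on the path. The forecaster reasoned that a moderate release of energy and a barrier of that height would put it in the middle. The forecaster expected a central transition state.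

I leave the forecast there and go to the calculation. The transition state has a single imaginary frequency of 458i cm-1. Along the path the bonds change in one stage.

The height comes now. Unless something else is named, barriers are counted from the separated molecules and given in electronic energy, in the gas phase, at ωB97M-V/def2-TZVP//B3LYP-D3(BJ)/def2-SVP. Keeping the structures of the saddle point and of the minima on both sides as B3LYP-D3(BJ)/def2-SVP gave them, the barrier in electronic energy above the separated molecules in the gas phase is 13.6 kcal/mol at B3LYP-D3(BJ)/def2-SVP, 19.9 kcal/mol at B3LYP-D3(BJ)/def2-TZVP, 11.8 kcal/mol at PBE0-D3(BJ)/def2-SVP, 23.1 kcal/mol at ωB97X-D/def2-TZVP and 21.6 kcal/mol at ωB97M-V/def2-TZVP. The blind forecast of 28.0 kcal/mol for the barrier in electronic energy above the separated molecules at ωB97M-V/def2-TZVP//B3LYP-D3(BJ)/def2-SVP in the gas phase turned out 6.4 kcal/mol too high.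

I write that down and look at the whole step. The calculation arrives at a -35.5 kcal/mol reaction energy at ωB97M-V/def2-TZVP//B3LYP-D3(BJ)/def2-SVP in the gas phase, in electronic energy, between the separate, relaxed molecules of the two sides.

What does it cost to reach the transition state? On the shapes of the partners, the electronic distortion energy of partner A at B3LYP-D3(BJ)/def2-SVP in the gas phase, 21.8 kcal/mol, is larger than that of partner B, 9.9 kcal/mol. Between them stands an electronic interaction energy of -18.0 kcal/mol between the two distorted partners at the transition state at B3LYP-D3(BJ)/def2-SVP in the gas phase.

I check the orbitals of the separate partners. Partner A brings the HOMO of partner A at -6.5 eV at B3LYP-D3(BJ)/def2-SVP and the LUMO of partner A at -1.0 eV at B3LYP-D3(BJ)/def2-SVP. Partner B brings the HOMO of partner B at -6.7 eV at B3LYP-D3(BJ)/def2-SVP and the LUMO of partner B at -0.5 eV at B3LYP-D3(BJ)/def2-SVP. Across the pair the calculation has a gap of 6.0 eV from the HOMO of partner A to the LUMO of partner B at B3LYP-D3(BJ)/def2-SVP and a gap of 5.8 eV from the HOMO of partner B to the LUMO of partner A at B3LYP-D3(BJ)/def2-SVP.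

Now the geometry, one bond at a time. The optimised structure has C5-C8 measuring 2.28 Å at the transition state. The forecast of 2.15 Å for C5-C8 turned out 0.13 Å too short, which counts as a hit.

I take the other forming bond. In the same structure I find C7-N3 measuring 2.05 Å. The forecast of 2.40 Å for C7-N3 turned out 0.35 Å too long.

One question is left: how far have the bonds come? Charges are IAO charges and bond orders are Wiberg bond orders in the IAO basis, at B3LYP-D3(BJ)/def2-SVP. The transition state carries a C5-C8 bond order of 0.34 at the transition state and a C7-N3 bond order of 0.42. The two forming bonds have made 38% of their change in bond order on average. The same structure has a synchronicity of 0.90 at the transition state. The blind forecast that the transition state would be central does not hold: the transition state is early.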